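`C=[C:2](C)[CH:5](C)[C:9](O)=[O:7].[OH2:8]`

What happens to the atoms in this step, and what margin should I keep on the barrier of a further step of the same sort?

Start with the ring: at the saddle point the reacting atoms C2, C5, O8, H8, O7 and C9 form a ring of six atoms, in the reaction `C=[C:2](C)[CH:5](C)[C:9](O)=[O:7].[OH2:8]>>C=[C:2](C)[C:9](O)([OH:7])[CH:5](C)[OH:8]`. A carbon-carbon bond forms, a carbon-oxygen bond forms, a hydrogen-oxygen bond forms, a carbon-carbon bond breaks, a hydrogen-oxygen bond breaks and a carbon-oxygen double bond becomes a single bond: this pattern the step shares with the other members of its class, steps that start from two molecules, all from a public data set, all recomputed at one level. Of a structure only the changing bonds, and which of them have an atom in common, decide on membership; 10 non-hydrogen atoms is the largest member's size.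

Now take the molecules one at a time. One of them, `C=[C:2](C)[CH:5](C)[C:9](=[O:7])O`, is an unsaturated carboxylic acid. Its carboxyl carbon C9 carries a hydroxyl group and the doubly bonded O7, and it is joined to C5. C5 bears a hydrogen and a methyl group and links C9 to C2. C2 is the inner carbon of a carbon-carbon double bond with a methylene end, and it bears a methyl group of its own. The other molecule, `[OH2:8]`, is water, in which O8 holds H8 and another hydrogen. Neither molecule carries a formal charge.

Water is split in this step: the O8-H8 bond breaks, O7-H8 forms and C5-O8 forms. On the carbon skeleton, C5-C2 breaks and C9-C2 forms, while C9-O7 drops to a single bond. In the product, `C=[C:2](C)[C:9](O)([OH:7])[CH:5](C)[OH:8]`, C9 bears two hydroxyl groups, one of them made of O7 and H8, and is bonded to C2 and C5, while C5 now bears the hydroxyl group of O8.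

The two barriers are taken from the separated molecules; one level serves throughout, B3LYP-D3(BJ)/def2-SVP, for geometries and harmonic frequencies too; free energies are for ideal gases at 1 atm each, 298.15 K; in this class two molecules meet at the saddle point. The Gibbs free energy of activation is the electronic barrier plus the changes in zero-point energy and thermal enthalpy, plus the entropy term, which is minus the temperature times the change in entropy. In electronic energy the barrier is 65.8 kcal/mol, in free energy 75.9 kcal/mol: this step's correction comes to +10.1 kcal/mol. The entropy term alone comes to +11.5 kcal/mol: at the saddle point two molecules move as one unit, and free motion has turned into vibration. Over 33 counted steps of the class: a median correction of +10.9 kcal/mol, +9.7 kcal/mol to +11.7 kcal/mol for four in five; this step's correction lies inside that range. An estimate for a further step of the class: its electronic barrier and 10.9 kcal/mol on top, give or take 1.2 kcal/mol; at least four counted steps in five bear that out. The rule's answer for this step is 76.7 kcal/mol, the calculated barrier 75.9 kcal/mol; they part by 0.8 kcal/mol: inside the margin.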